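Note to self, start with what hangs on the reacting atoms in `C[C@:8]1(c2ccncc2)[CH:9]=[CH:5][CH2:3][S:4]1(=O)=O>>C/[C:8](c1ccncc1)=[CH:9]\[CH:5]=[CH2:3].O=[S:4]=O`. C8 bears a methyl group and a pyridine ring, joined through the ring carbon para to the pyridine nitrogen. It also holds S4 and C9, so it carries no hydrogen, and it is a stereocentre as drawn. S4 is the sulfone sulfur, with two oxygens doubly bonded to it. C3 is a plain methylene group between S4 and C5. C5 and C9 carry one hydrogen each and share the one carbon-carbon double bond of the reactant. The step drawn here, read from left to right, is a cheletropic loss of sulfur dioxide from a 3-sulfolene to a diene.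

The reactant is a five-membered ring, a cyclic sulfone made of C8, C9, C5, C3 and S4. Sulfur has two unlike carbon neighbours in it: C8, with no hydrogen, and C3, with two. Two bonds break, C8-S4 and C3-S4, and these are the two links that tie sulfur into the ring. S4 leaves with both of its oxygens, and no new bond joins it to anything. The four carbons C8, C9, C5 and C3 stay connected as an open chain. C9-C5 drops to a single bond. C8-C9 rises to a double bond, and C5-C3 rises to a double bond as well. The methyl group, the pyridine ring and every hydrogen stay on the carbons that held them in the reactant. The new chain ends in a terminal methylene group at C3, and C8 now bears the methyl group and the pyridine ring on a double bond. As drawn, the methyl group and C5 lie on the same side of C8-C9.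

Counted from the reactant at its lowest located minimum: electronic energies, gas phase, geometries from B3LYP-D3(BJ)/def2-SVP throughout. The barrier of this step: 18.1 kcal/mol at B3LYP-D3(BJ)/def2-SVP; 32.6 kcal/mol at ωB97M-V/def2-TZVP; the move, +14.5 kcal/mol. Its class, 477 steps computed alike, has a median of +14.2 kcal/mol for that change, with eight of ten from +13.2 kcal/mol to +15.4 kcal/mol: this step lies inside that span. What to allow for on a next step of this class computed alike: 1.2 kcal/mol around the barrier at B3LYP-D3(BJ)/def2-SVP with the class's median added, as in eight of ten or more of these steps. For this step the sum is 32.3 kcal/mol and the barrier at ωB97M-V/def2-TZVP 32.6 kcal/mol: 0.3 kcal/mol apart, within the allowance.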